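Student: When `C/C=C\N` and `O=CNO` combine to give `C[C@@H](NO)[C@H](N)C=O`, which bonds change, and how high is the barrier?

Begin with what the drawings show. In `C/[CH:8]=[CH:2]\N` the double bond joins C8 and C2. C8 bears a methyl group and C2 bears an amino group. In `O=[CH:5][NH:4]O` the atom N4 carries a hydroxyl group and is bonded to C5, the carbon of the formyl group. In the product `C[C@H:8]([C@H:2](N)[CH:5]=O)[NH:4]O` the formyl carbon sits on C2 and the hydroxylamino nitrogen sits on C8. So C2-C5 forms, C8-N4 forms, N4-C5 breaks, and C2-C8 drops to a single bond. The four reacting atoms make a ring of four atoms at the transition state.

What would one say from the structures alone? The forecaster reasoned that the amino group pushes electron density onto C8. It reasoned that C5 is the electrophilic site of the other partner and that N4 is its nucleophilic one. The forecaster judged the pairing of C2 with C5 and of C8 with N4 to be mismatched, and it expected this to add to the cost of a four-centre arrangement. The forecaster thought that giving up the amide delocalisation across N4-C5 would add further cost. It expected some polarisation by the hydroxyl and amino groups to soften the barrier slightly. For the geometry, the forecaster expected the new carbon-carbon bond to be long still. It expected N4-C5 to be stretched beyond a normal single bond, since the nitrogen should leave readily once its lone pair is not delocalised. The forecaster concluded that N4-C5 would be the further along of the two.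

The RGD1 data set reports no path followed from this saddle point at a DFT level; it assigned the saddle point to this reaction with a trained classifier. The saddle point and the energies are the set's: electronic energies at B3LYP-D3/TZVP in the gas phase, each side as the set optimised it, each molecule on its own. Ours, at B3LYP-D3(BJ)/def2-SVP on the set's geometries, are the bond orders (Wiberg, IAO basis) and the IAO charges.

Now the geometry of the four-membered ring. The optimised saddle point has lengths of 1.87 Å for C2-C5 and 1.98 Å for C8-N4 and 1.55 Å for N4-C5 at the transition state. For the new carbon-carbon bond, the forecast of 2.02 Å for C2-C5 was 0.15 Å too long, which counts as a hit. On the amide bond: the forecast of 1.85 Å for N4-C5 was 0.30 Å too long. How far has each bond come? In bond-order terms, C2-C5 stands at 54% of its change in bond order, and N4-C5 stands at 33% of its change in bond order. The forecast that N4-C5 would be further along than C2-C5 at the transition state does not hold: at the transition state, C2-C5 is further along than N4-C5; by the shares of their change, 54% for C2-C5 and 33% for N4-C5. The third bond is the carbon-nitrogen one, and C8-N4 stands at 44% of its change in bond order. Across all three, the three forming and breaking bonds have made 44% of their change in bond order on average, and the transition state is central.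

Only now the energies. The calculation finds a barrier above the separate reactants that comes to 49.3 kcal/mol. Regarding that height, the blind forecast of 47.0 kcal/mol for the barrier was 2.3 kcal/mol too low. Comparing the two sides yields a reaction energy of -4.9 kcal/mol. The way back has a reverse barrier of 54.2 kcal/mol above the product.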